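Let us start with what sits on the reacting atoms in this reaction as drawn: `FC(F)(F)O[CH2:1][C:2]([CH:5]=[N+:4]=[N-:9])=[O:3]>>[N:9]#[N:4].FC(F)(F)O[CH2:1][CH:5]=[C:2]=[O:3]`. As drawn, from left to right, this step is a Wolff rearrangement. What do you have on the left? One molecule, `[N-:9]=[N+:4]=[CH:5][C:2](=[O:3])[CH2:1]OC(F)(F)F`, an open chain with no ring in it. Read it from the fluorine end: a trifluoromethyl group on an oxygen, and that oxygen on C1, a methylene carbon with two hydrogens. C1 is bonded to C2, the carbonyl carbon, which carries O3. The other neighbour of C2 is C5, a carbon with one hydrogen, and C5 is the end of the diazo group. C5 is doubly bonded to N4 and N4 is doubly bonded to N9, with a formal positive charge on N4 and a formal negative charge on N9. The molecule as a whole is neutral.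

Which bonds must change? Compare the labels across the arrow. C5-N4 breaks, and N4 and N9 leave as dinitrogen, `[N:9]#[N:4]`, in which N4-N9 rises to a triple bond. C1-C2 breaks as well, and C1-C5 forms: the methylene carbon, with its oxygen and trifluoromethyl group still attached, now stands on C5. C2-C5 rises to a double bond. What stands on the right beside the dinitrogen? `[O:3]=[C:2]=[CH:5][CH2:1]OC(F)(F)F`, a ketene, in which C5 bears C1 and one hydrogen, and C2 bears O3 as its only other neighbour.

Barriers from the reactant at its lowest located minimum, in electronic energy, in the gas phase, on geometries optimised at B3LYP-D3(BJ)/def2-SVP. From B3LYP-D3(BJ)/def2-SVP to ωB97M-V/def2-TZVP this step's barrier goes from 49.0 kcal/mol to 40.5 kcal/mol: by -8.5 kcal/mol. In its class, 101 steps computed alike, the same change comes to -10.2 kcal/mol in the median and to between -11.1 kcal/mol and -8.2 kcal/mol in eight of ten: this step lies inside that span. What to allow for on a next step of this class computed alike: 2.0 kcal/mol around the barrier at B3LYP-D3(BJ)/def2-SVP with the class's median added, as in eight of ten or more of these steps. On this step itself 49.0 kcal/mol with the median added gives 38.8 kcal/mol, 1.7 kcal/mol from the 40.5 kcal/mol at ωB97M-V/def2-TZVP: within that allowance; with nothing added the two barriers lie 8.5 kcal/mol apart; this step is itself among the 101 steps counted.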